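I start with what the forecaster could see. It had the two structures, the level, the medium and the bonds that change. It had no number from the calculation. The reaction is `C[O:9][C:2]CF.C[SiH:1](C)C>>C[O:9][C@H:2](CF)[Si:1](C)(C)C`. As drawn, from left to right, this step is an insertion of a singlet carbene into the Si-H bond of a hydrosilane. Partner A is `C[O:9][C:2]CF`, which bears C2 and O9, and partner B is `C[SiH:1](C)C`, which bears Si1 and H1. I read the drawing first. C2 carries the methoxy group through O9, and it carries a fluoromethyl group. Si1 carries three methyl groups and H1. C2-Si1 and C2-H1 form, and Si1-H1 breaks.

Now the forecaster's reasoning, in brief. It reasoned that Si1-H1 would be polarized, with hydridic character on H1. It expected the empty p orbital of the carbene to reach for H1 first. The forecaster pictured silicon closing on C2 only afterward. C2-H1 should then be well advanced at the transition state, with C2-Si1 still long. The forecaster thought that the oxygen lone pair would feed the empty orbital on C2 and raise the barrier somewhat. It expected the fluoromethyl group to offset part of that. The forecaster judged that the step would be strongly exothermic. A strongly exothermic step with a soft donor should have an early transition state. The methoxy group should keep the barrier from collapsing. The forecaster guessed a figure for the barrier and a length for each of C2-Si1 and C2-H1.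

I go to the saddle point now, one bond at a time. The optimised structure has C2-Si1 at 2.51 Å at the transition state. The forecast of 2.55 Å for C2-Si1 came out 0.04 Å too long, which counts as a hit. I take the hydrogen next. The calculation places C2-H1 at 1.91 Å. The forecast of 1.50 Å for C2-H1 came out 0.41 Å too short. For scale, I look at the finished bonds. The path ends with C2-Si1 at 1.92 Å at the product end of the path and C2-H1 at 1.11 Å. The bond that breaks opens with Si1-H1 at 1.50 Å at the reactant end of the path and reaches Si1-H1 at 1.53 Å at the transition state.

Lengths alone leave me short of a position on the path, so I turn to bond orders. Bond orders are Wiberg bond orders in the IAO basis, at B3LYP-D3(BJ)/def2-SVP. How far has each bond come? C2-Si1 has covered 27% of the way to its product bond order at the transition state, C2-H1 has covered 17% of the way to its product bond order, and Si1-H1 has covered 19% of the way to its product bond order. The blind forecast that C2-H1 would form ahead of C2-Si1 does not hold: by bond order, C2-Si1 is further along. The three forming and breaking bonds have made 21% of their change in bond order on average. The blind forecast that the transition state would be early holds: the transition state is early.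

Energies remain, and I keep the barrier for the end. What follows is electronic energy at ωB97M-V/def2-TZVP on geometries from B3LYP-D3(BJ)/def2-SVP in the gas phase wherever nothing else is named, with each barrier counted from the complex of the two partners. Across the whole step I find a reaction energy in electronic energy between the minima at the two ends of the path at ωB97M-V/def2-TZVP//B3LYP-D3(BJ)/def2-SVP in the gas phase that comes to -69.9 kcal/mol. Next, the frontier orbitals. The gap from the HOMO of partner A to the LUMO of partner B at B3LYP-D3(BJ)/def2-SVP, 7.0 eV, and the gap from the HOMO of partner B to the LUMO of partner A at B3LYP-D3(BJ)/def2-SVP, 7.1 eV, are about the same. Reaching the saddle geometry costs each partner something. The electronic distortion energy of partner A at B3LYP-D3(BJ)/def2-SVP in the gas phase, 3.4 kcal/mol, and that of partner B, 3.9 kcal/mol, are about the same. Between the two partners stands an electronic interaction energy of -8.7 kcal/mol between the two distorted partners at the transition state at B3LYP-D3(BJ)/def2-SVP in the gas phase. Now the climb itself. On the geometries optimised at B3LYP-D3(BJ)/def2-SVP, the saddle point's and those of the minima on both sides, the barrier in electronic energy above the complex of the two partners in the gas phase comes to 4.6 kcal/mol at B3LYP-D3(BJ)/def2-SVP, 4.2 kcal/mol at M06-2X/6-31G(d), 2.4 kcal/mol at PBE0-D3(BJ)/def2-SVP, 2.3 kcal/mol at PBE0-D3(BJ)/def2-TZVP and 4.3 kcal/mol at ωB97M-V/def2-TZVP. The blind forecast of 8.0 kcal/mol for the barrier in electronic energy above the complex of the two partners at ωB97M-V/def2-TZVP//B3LYP-D3(BJ)/def2-SVP in the gas phase came out 3.7 kcal/mol too high.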